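How do I read this step from its structures, atom by atom, and what do its two sides come to?

Let us start from the drawing: `COc1cccc([N+:2](=[CH2:6])[C-:3](C#N)[C:5](C)=[O:1])c1>>COc1cccc([N:2]2[CH2:6][O:1][C:5](C)=[C:3]2C#N)c1`. As drawn, from left to right, this step is a ring closure of an acyl azomethine ylide to a 4-oxazoline.

Look at the reactant, a single open-chain molecule, and at what sits on its reacting atoms. N2 carries the formal positive charge and a meta-methoxyphenyl group, and a double bond joins it to C6, a methylene end. C3, the neighbour of N2, carries the formal negative charge and the cyano group. Next to C3 stands C5, the carbonyl carbon of an acetyl group: a methyl group sits on C5, and a double bond joins it to the oxygen O1. The drawing therefore has C6 and O1 at the two ends of a chain of five atoms: C6, N2, C3, C5, O1.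

Now the product side, again a single molecule. It carries no formal charge, and it holds a five-membered ring. The one new bond is C6-O1, which joins the methylene end to the carbonyl oxygen and closes that ring. Of the bonds drawn in the reactant, none is gone altogether; what goes instead is a double bond's second link at two places. N2-C6 drops to a single bond. C5-O1 drops to a single bond as well, and O1 becomes the ring oxygen. C3-C5 rises to a double bond inside the ring.

For both reaction energies the reactant side's energy is taken off the product side's: a difference between the reactant and the product, each at its lowest located minimum; in this class one molecule becomes another; the level is B3LYP-D3(BJ)/def2-SVP in the gas phase, for geometries and harmonic frequencies too; ideal gases, 1 atm for each species, 298.15 K: so the free energies are defined; the entropy term is the step's change of entropy times minus the temperature, and entropy that is lost gives that term a plus sign. This step's reaction energy: -8.2 kcal/mol in electronic energy, -7.0 kcal/mol in free energy; the correction is +1.2 kcal/mol. The number of molecules stays the same, so translation and nearly all rotation carry over: the entropy term alone comes to +0.1 kcal/mol; zero-point energy and thermal enthalpy make up the other +1.1 kcal/mol of the correction. Class aside, over 17,607 computed steps in which one molecule becomes another, none larger than 26 non-hydrogen atoms, the corrections have +0.1 kcal/mol as their median, and four in five of them lie from -1.6 kcal/mol to +3.1 kcal/mol; a step of an unknown class can go by the rule by the count of molecules: its electronic reaction energy alone, with a margin of 3.0 kcal/mol. Within the class, over 55 counted steps, the correction has its median at +1.3 kcal/mol; +0.8 kcal/mol to +1.8 kcal/mol holds four of five; the step told here stands inside that range. On a further step of the class the estimate of the reaction energy in free energy is its electronic reaction energy plus 1.3 kcal/mol, with a margin of 0.5 kcal/mol, which is that range's greatest distance from the median and holds at least four in five of the counted corrections; what the margin covers is the correction's spread, not the error of a reaction energy. Here the rule by the count of molecules leaves -8.2 kcal/mol as it stands, and the calculation gives -7.0 kcal/mol: a gap of 1.2 kcal/mol, inside that rule's margin of 3.0 kcal/mol. By the class's rule the estimate is -8.2 kcal/mol plus 1.3 kcal/mol, or -6.9 kcal/mol: a gap of 0.1 kcal/mol to the computed -7.0 kcal/mol, inside that rule's margin of 0.5 kcal/mol; on this step the class's rule is the closer of the two.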